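What happens, bond by bond, when `[CH2-]/[N+](C)=C/C(C)=O` meets `C#CC`, and how high is the way there?

Good question, and the drawing carries us a good part of the way, so let us start there. Here is the whole step with its labels: `C/[N+:4]([CH2-:7])=[CH:9]\[C:8](C)=O.C[C:1]#[CH:6]>>C[N:4]1[CH2:7][C:1](C)=[CH:6][C@@H:9]1[C:8](C)=O`. On one side stands `C/[N+:4]([CH2-:7])=[CH:9]\[C:8](C)=O`. Its nitrogen N4 carries a methyl group and the positive charge, and two carbons sit on it. C7 is a methylene end with the negative charge, and it holds nothing besides its hydrogens. C9 is doubly bonded to N4, carries one hydrogen, and has an acetyl group attached through the carbonyl carbon C8. On the other side stands `C[C:1]#[CH:6]`, where C1 and C6 are joined by a triple bond. C1 carries a methyl group and C6 a hydrogen.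

As drawn, from left to right, this step is a 1,3-dipolar cycloaddition of an azomethine ylide to an alkyne.

Now look at the other end of the arrow. The product, `C[N:4]1[CH2:7][C:1](C)=[CH:6][C@@H:9]1[C:8](C)=O`, holds a ring of five atoms. Two bonds form: C7-C1 and C9-C6. C6-C1 is drawn as a double bond there, with the methyl group still on C1, and N4-C9 drops to a single bond. The acetyl group stays on C9, and the methyl group stays on N4.

The drawing leaves some things open. Where on the path does the transition state lie? How high is it? And do the two new bonds change together or one after the other?

For the numbers, two conventions apply. Energies are given in electronic energy at B3LYP-D3(BJ)/def2-SVP in the gas phase, unless something else is named, and a barrier is counted from the complex of the two partners. Also, bond orders are Wiberg bond orders in the IAO basis.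

Now walk along the path from the reactant end. Keep your eye on the two gaps, C9 to C6 and C7 to C1. At 26% of the stretch of the path in which the bonds change the electronic energy at B3LYP-D3(BJ)/def2-SVP in the gas phase is 10.1 kcal/mol above the complex of the two partners, with C9-C6 at 2.53 Å (bond order 0.15), C7-C1 at 2.42 Å (0.18).

Next, where is the top of the path? The transition state comes at 34% of the stretch of the path in which the bonds change. Judged by how far the bond changes have come, the transition state is early. For the height of that saddle point the calculation gives a 10.9 kcal/mol barrier in electronic energy above the complex of the two partners at B3LYP-D3(BJ)/def2-SVP in the gas phase, and beside it stands an 11.6 kcal/mol barrier in electronic energy above the complex of the two partners at ωB97M-V/def2-TZVP//B3LYP-D3(BJ)/def2-SVP in the gas phase.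

How does the path run as a whole? The path runs in one stage.

Now take the two new bonds, each on its own. Where along the stretch does each one reach the midpoint of its change? C9-C6 is half changed at 56% of the stretch of the path in which the bonds change. C7-C1 is half changed at 47% of that stretch.

Move on now to the far side of the stretch, and look at the same two pairs of carbons once more. At 99% of the stretch of the path in which the bonds change the electronic energy at B3LYP-D3(BJ)/def2-SVP in the gas phase is 42.7 kcal/mol below the complex of the two partners, with C9-C6 at 1.69 Å (bond order 0.91), C7-C1 at 1.54 Å (0.97).

The point at 99% of that stretch is not the path's end: its energy stands 11.3 kcal/mol above the minimum at the product end of the path. The step has a reaction energy in electronic energy between the minima at the two ends of the path at B3LYP-D3(BJ)/def2-SVP in the gas phase that comes to -54.0 kcal/mol.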